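In `CO/[CH:1]=[CH:9]\[CH:2]=[CH2:6].N#C[C:7]#[CH:8]>>CO[C@@H:1]1[CH:9]=[CH:2][CH2:6][CH:8]=[C:7]1C#N`, a methoxy group sits on C1 and a cyano group sits on C7. The other four reacting atoms, C9, C2, C6 and C8, carry hydrogens as their only substituents.

The step drawn here, read from left to right, is a Diels-Alder reaction with an alkyne as the dienophile.

What does each molecule bring? The diene is `[CH2:6]=[CH:2]/[CH:9]=[CH:1]\OC`. Its four-carbon chain runs C1, C9, C2, C6, with double bonds at C1-C9 and C2-C6 and a single bond at C2-C9. One end of the chain, C1, bears the methoxy group and one hydrogen; the other end, C6, is a methylene end. The alkyne is `[CH:8]#[C:7]C#N`. Its triple bond C8-C7 has one hydrogen on C8 and the cyano group on C7. The triple bond of the cyano group stands apart from the reacting atoms.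

Which new bonds join the two molecules? C6-C8 forms, linking the methylene end of the diene to the hydrogen-bearing carbon of the alkyne. C1-C7 forms, linking the methoxy-bearing carbon to the cyano-bearing carbon. At the saddle point the reacting atoms form a ring of six atoms.

What happens to the bonds already present? C2-C9 rises to a double bond. C6-C2 drops to a single bond, and C9-C1 drops to a single bond. C8-C7 drops to a double bond.

What is new in the product? `CO[C@@H:1]1[CH:9]=[CH:2][CH2:6][CH:8]=[C:7]1C#N` contains a six-membered carbon ring. C1 is now a stereocentre in that ring, bearing the methoxy group and one hydrogen, and C7 carries the cyano group on a ring double bond.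

Both barriers count from the separated molecules, at B3LYP-D3(BJ)/def2-SVP in the gas phase, with geometries and harmonic frequencies of that level; in this class two molecules meet at the saddle point. Zero-point energy is what a molecule's vibrations keep at absolute zero; a barrier takes in its change from starting point to saddle point. In electronic energy 11.8 kcal/mol, with zero-point energy 13.2 kcal/mol: this reaction's correction comes to +1.4 kcal/mol. Four in five of 78 counted reactions of the class show a correction from +0.6 kcal/mol to +1.2 kcal/mol, median +1.0 kcal/mol. Adding 1.0 kcal/mol to the electronic barrier of each of these reactions gave the one with zero-point energy to within 0.4 kcal/mol in at least four cases in five: the margin to keep. For this reaction the sum is 12.8 kcal/mol, the computed barrier 13.2 kcal/mol: a gap of 0.4 kcal/mol, inside the margin. On the same geometries the more reliable ωB97M-V/def2-TZVP gives this step an electronic barrier of 19.5 kcal/mol.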